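In `c1ccc([N-:7][N+:4]#[CH:9])cc1` a phenyl group sits on N7, and N4 links that nitrogen to C9, which carries one hydrogen. The alkene `CC(=O)N[CH:5]=[CH2:3]` bears an acetamido group on C5, while C3 is a bare methylene end. In `CCC[CH:5]=[CH2:3]` a propyl group stands on C5 in place of the acetamido group, and nothing else differs. The two reactions are drawn as `c1ccc([N-:7][N+:4]#[CH:9])cc1.CC(=O)N[CH:5]=[CH2:3]>>CC(=O)N[C@@H:5]1[N:7](c2ccccc2)[N:4]=[CH:9][CH2:3]1` and `c1ccc([N-:7][N+:4]#[CH:9])cc1.CCC[CH:5]=[CH2:3]>>CCC[C@H:5]1[N:7](c2ccccc2)[N:4]=[CH:9][CH2:3]1`. C9-C3 forms, N7-C5 forms, N4-C9 drops from a triple to a double bond, and C3-C5 drops to a single bond. The group that varies therefore stands on C5, an atom that gains a bond.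

The forecaster reasoned that the main interaction would run from the occupied pi orbital of the alkene to the empty orbital of its partner. It reasoned that this empty orbital would have its largest lobe on C9. A propyl chain should lift the occupied level mildly and do little to polarize it. The acetamido nitrogen should conjugate with the double bond and lift that level noticeably. It should also enlarge the coefficient at C3. The forecaster argued that the transition state should then be more stabilized in the acetamido member. The forecaster expected the acetamido member to have the lower barrier, and it judged that the carbonyl would temper the size of the gap.

The level is ωB97M-V/def2-TZVP//B3LYP-D3(BJ)/def2-SVP in the gas phase, the energies are given in electronic energy and a barrier is counted from the separated molecules, unless something else is named. The blind forecast that the acetamido member would have the lower barrier holds: the barrier in electronic energy above the separated molecules at ωB97M-V/def2-TZVP//B3LYP-D3(BJ)/def2-SVP in the gas phase for the acetamido member, 3.2 kcal/mol, is lower than that for the propyl member, 5.7 kcal/mol. On the size of the margin, the blind forecast of 2.5 kcal/mol for the gap by which the acetamido member would lie below the other, both barriers taken in electronic energy above the separated molecules at ωB97M-V/def2-TZVP//B3LYP-D3(BJ)/def2-SVP in the gas phase, came out exactly right, which counts as a hit. In the calculation, the barrier in electronic energy above the separated molecules at ωB97M-V/def2-TZVP//B3LYP-D3(BJ)/def2-SVP in the gas phase of the propyl member lies 2.5 kcal/mol above that of the acetamido member.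

In both members the reacting atoms form a ring of five atoms at the transition state. How far has N7-C5 come there, on the carbon that bears the varied group, and how far has C9-C3 come at the other end of the ring? By bond order is meant the Wiberg bond order in the IAO basis, at B3LYP-D3(BJ)/def2-SVP. The two members are about the same in the mean share of their change in bond order that the two forming bonds have made, the share of its change in bond order that C9-C3 has made and the share of its change in bond order that N7-C5 has made, all at the transition state. As for the position on the path, the transition state is early in both members. How evenly do the two forming bonds change? The synchronicity at the transition state of the acetamido member, 0.70, is smaller than that at the transition state of the propyl member, 0.79. The step ends at `CC(=O)N[C@H]1CC=NN1c1ccccc1` and `CCC[C@@H]1CC=NN1c1ccccc1`, and the reaction energy in electronic energy between the separate, relaxed molecules of the two sides at ωB97M-V/def2-TZVP//B3LYP-D3(BJ)/def2-SVP in the gas phase for the acetamido member, -69.5 kcal/mol, and that for the propyl member, -69.5 kcal/mol, are about the same. A second pair of barriers stands beside these: the barrier in electronic energy above the separated molecules at B3LYP-D3(BJ)/def2-SVP in the gas phase for the acetamido member, -1.6 kcal/mol, is lower than that for the propyl member, 1.9 kcal/mol.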